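`C[N-:5][N+:6]#[C:1]c1ccc([N+](=O)[O-])cc1.Br[C:9]#[CH:2]`

The ring of atoms in which the bonds change has five members, N5, N6, C1, C2 and C9, and the reaction as drawn carries all five labels: `C[N-:5][N+:6]#[C:1]c1ccc([N+](=O)[O-])cc1.Br[C:9]#[CH:2]>>C[n:5]1[n:6][c:1](-c2ccc([N+](=O)[O-])cc2)[cH:2][c:9]1Br`. The step drawn here, read from left to right, is a 1,3-dipolar cycloaddition of a nitrile imine to an alkyne.

On the left stand two molecules. One, `C[N-:5][N+:6]#[C:1]c1ccc([N+](=O)[O-])cc1`, is the nitrile imine, with N5, N6 and C1 in an open chain. N5 bears a methyl group and a formal negative charge. N6 bears a formal positive charge and is joined to C1 by a triple bond. C1 bears a benzene ring with a nitro group at the para position. The other, `[CH:2]#[C:9]Br`, is bromoacetylene: C9 bears the bromine, C2 bears the hydrogen, and a triple bond joins the two carbons.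

On the right stands one molecule, `C[n:5]1[n:6][c:1](-c2ccc([N+](=O)[O-])cc2)[cH:2][c:9]1Br`, a pyrazole. Two bonds are new on this side. C1-C2 forms between the carbon that bears the aryl ring and the alkyne carbon that bears the hydrogen. N5-C9 forms between the methylated nitrogen and the alkyne carbon that bears the bromine, so the methyl group and the bromine end up on neighbouring ring atoms. No bond is gone outright. The formal charges on N5 and N6 are absent from the product as drawn. C1-N6, triple on the left, is drawn as a double bond on the right. C2-C9, also triple on the left, is drawn as a double bond on the right.

A single level serves throughout, B3LYP-D3(BJ)/def2-SVP in the gas phase, for geometries and harmonic frequencies too; the two reaction energies told here are taken between the separate, relaxed molecules of the two sides, as the product side's energy less the reactant side's; the class is one in which two molecules become one; free energies are for ideal gases at 298.15 K, each species at 1 atm. This step's reaction energy is -118.2 kcal/mol in electronic energy and -99.6 kcal/mol in free energy: a correction of +18.6 kcal/mol. Two molecules end as one, so free motion has turned into vibration: the entropy term alone comes to +14.5 kcal/mol; beside the entropy term stands +4.1 kcal/mol of zero-point energy and thermal enthalpy. Over all 22,021 computed steps in which two molecules become one, whatever their class, none larger than 28 non-hydrogen atoms, the corrections have their median at +18.1 kcal/mol; +16.1 kcal/mol to +19.7 kcal/mol holds four in five; where no class is known, add 18.1 kcal/mol to the electronic reaction energy and keep a margin of 2.0 kcal/mol. That margin comes from the classes counted, most of them cycloadditions, and does not hold for every class: many steps that join two molecules add only about 15 kcal/mol. Among 384 counted steps of this class the median correction is +20.0 kcal/mol; +18.5 kcal/mol to +21.5 kcal/mol holds four in five; this step lies inside that range. For a further step of the class: add 20.0 kcal/mol to its electronic reaction energy to obtain the one in free energy; margin 1.5 kcal/mol, that range's farthest reach from its median; the two margins come from how far the corrections scatter; the error of the level itself is in neither. For this step the count of molecules alone leads to -100.1 kcal/mol, the calculation to -99.6 kcal/mol: a gap of 0.5 kcal/mol, inside the count's margin of 2.0 kcal/mol. With the class known, -118.2 kcal/mol plus 20.0 kcal/mol comes to -98.2 kcal/mol, which leaves 1.4 kcal/mol to the computed -99.6 kcal/mol, inside the class's margin of 1.5 kcal/mol; of the two the rule by the count of molecules lands nearer.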